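`[Pd:1]([Cl:4])([C@H:3]([CH2:6]c1c([C@@H]2SCC(N2c2nnc(s2)S)=O)cccc1)C(OC)=O)<-[P:5](c1ccccc1-c1ccccc1)(C(C)(C)C)C(C)(C)C`

The groups beside the metal come first. Pd1 is bonded to C3, and C3 carries an ester. C3 is bonded to C6, which holds H6 and an aryl ring. That ring bears a thiazolidinone at its ortho position, and a thiadiazole with a thiol hangs off the ring nitrogen. Here is the step. `[Pd:1]([Cl:4])([C@H:3]([CH2:6]c1c([C@@H]2SCC(N2c2nnc(s2)S)=O)cccc1)C(OC)=O)<-[P:5](c1ccccc1-c1ccccc1)(C(C)(C)C)C(C)(C)C>>[PdH:1]<-1(<-[P:5](C(C)(C)C)(c2c(-c3ccccc3)cccc2)C(C)(C)C)(<-[CH:3](=[CH:6]1c1ccccc1[C@H]1N(C(=O)CS1)c1sc(S)nn1)C(OC)=O)[Cl:4]` The step is the loss of a beta hydrogen from a palladium alkyl to the metal. In the starting complex Pd1 bears a biphenylyl di-tert-butylphosphine and chloride. Coordinates and energies come from a neural network potential, OrbMol v2. The drawing leaves it out, but at the start H6 and C6 are already held by Pd1, an agostic contact. In the drawing Pd1-H6 forms while C6-H6 breaks; C6 joins Pd1 as part of the bound alkene.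

The forecast came blind: it had a note on the starting form, the drawing and the kind of step, and no number. The forecaster reasoned that the agostic contact left C6-H6 already stretched and that no ligand had to leave, so the barrier should be small. C3 lay opposite P5, though, and the hydride had to reach a crowded plane near the chloride and the phosphine, so some twisting kept the barrier from vanishing. The ester on C3 held Pd1-C3 firm and made the emerging alkene a weak donor, while the aryl on C6 helped through conjugation only as far as the ortho thiazolidinone allowed. A strong agostic contact and a metal-carbon sigma bond were being traded for a hydride and a weakly bound alkene, so the forecaster put the end slightly uphill of the start. A mildly uphill step pointed to a late saddle near the end in energy, with Pd1-H6 nearly formed and C6-H6 substantially stretched but not fully broken.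

Now I open the calculation. At the end the two groups on the bound alkene stand on opposite sides of the double bond. At the start C3 stands across Pd1 from P5, at the end the former H6 from Cl4, and no rearranged form was calculated. How far has the hydrogen travelled? C6-H6 is 1.24 Å in the starting form and 1.65 Å at the top of the barrier. For C6-H6 in the transition state the forecast was 1.50 Å, 0.15 Å too short. Where does it land? Pd1-H6 is 1.56 Å at the top of the barrier and 1.52 Å in the final form. The guess for Pd1-H6 at the saddle point, 1.62 Å, turned out 0.06 Å too long. Then I walk through the frame around the metal. Pd1-C6 passes from 2.28 Å in the starting form to 2.25 Å at the top of the barrier. In the starting form Pd1-C3 is 2.04 Å, at the top of the barrier 2.14 Å, in the final form 2.30 Å. C3-C6 reads 1.41 Å at the top of the barrier, against 1.48 Å in the starting form and 1.36 Å in the final form. Pd1-P5 is 2.38 Å in the starting form, 2.33 Å at the top of the barrier and 2.28 Å in the final form. At the top of the barrier Pd1-Cl4 is 2.36 Å; it is 2.32 Å in the starting form and 2.40 Å in the final form.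

OrbMol v2 was fitted to ωB97M-V/def2-TZVPD, and a small network trained at this level on similar steps corrected the electronic energies. The electronic energies hold no zero-point energy, while a hydrogen moves in this step. How tall is the climb? The scale is gas-phase electronic energy, from the starting minimum. The step crosses a 1.8 kcal/mol barrier. The barrier is that of a single starting conformer. The forecast of 6.0 kcal/mol for the barrier came out 4.2 kcal/mol too high. How does the end sit against the start? Counted from the start, the final form is 4.3 kcal/mol lower. For end minus start the guess stood at 3.5 kcal/mol, 7.8 kcal/mol too high. In one direction, forward or back, the barrier is near the error of the method.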